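Which bonds change in the step `COc1ccc([C:9](=[CH2:7])[CH2:4][O:2][S@@:8](C)=O)cc1>>COc1ccc([C:9]([CH2:7][S@:8](C)(=O)=[O:2])=[CH2:4])cc1`, and where does its computed barrier stand within its class? The step drawn here, read from left to right, is a [2,3] rearrangement of an allyl sulfinate to an allyl sulfone.

C7-S8 is the bond that forms, and C4-O2 is the bond that breaks. In the reactant `[CH2:7]=[C:9]([CH2:4][O:2][S@@:8](C)=O)c1ccc(OC)cc1`, C4 is a methylene carbon bonded to O2 and to C9. O2 is singly bonded to S8, which also carries a methyl group and a doubly bonded oxygen atom, giving the sulfur three neighbours. S8 is drawn as a stereocentre. C9 bears no hydrogen: its three neighbours are C4, the terminal methylene carbon C7 through a double bond, and a benzene ring with a methoxy group para to C9. At the saddle point, the reacting atoms C7, C9, C4, O2 and S8 form a ring of five atoms. In the product `[CH2:4]=[C:9]([CH2:7][S:8](C)(=O)=[O:2])c1ccc(OC)cc1`, C7 is a methylene carbon bonded to S8 and to C9. C7-C9 drops to a single bond. C9-C4 rises to a double bond, which makes C4 the terminal methylene carbon of the product. O2-S8 rises to a double bond. S8 now has four neighbours: the methyl carbon, C7 and two doubly bonded oxygen atoms. Those two like oxygen atoms leave the sulfur of the sulfone with no stereocentre drawn.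

The level is B3LYP-D3(BJ)/def2-SVP throughout, and the kind of energy is electronic; no structure was relaxed in a solvent model: each such model acts on the gas-phase geometries as they are; a barrier is counted from the reactant at its lowest located minimum. For this step a barrier of 35.6 kcal/mol in the gas phase stands beside one of 34.0 kcal/mol in a conductor-like polarizable continuum model of toluene; the shift with the change of medium is -1.6 kcal/mol. With 96 steps of this class counted, a median shift of -1.7 kcal/mol is found, and a span of -2.4 kcal/mol to -1.4 kcal/mol for eight of ten; this step belongs to those counted and lies within that span. Turning to a further step of this class, take 1.7 kcal/mol off the value in the gas phase, and the result estimates that step's barrier in the conductor-like model of toluene, in most cases within 0.7 kcal/mol (so far does the span reach from its median); the margin tells how well the one medium's barrier can stand in for the other's, nothing on the continuum model's accuracy. Worked through for this step, 35.6 kcal/mol less 1.7 kcal/mol equals 33.9 kcal/mol; the barrier computed in the conductor-like model of toluene is 34.0 kcal/mol, a distance of 0.1 kcal/mol, inside the margin; the barrier in the gas phase, left as it is, lies 1.6 kcal/mol from the value computed in the conductor-like model of toluene.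

How often such an estimate holds was counted on some computed cases of the class; for further cases it may hold less often.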